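`O=[C:1]=[CH2:4].C=[CH:2]N=C=N`

C1-C2 and C4-H2 have to form and C2-H2 has to break in this reaction: `O=[C:1]=[CH2:4].C=[CH:2]N=C=N>>C=[C:2](N=C=N)[C:1](=O)[CH3:4]`. The steps of one class all share one pattern of changing bonds between the same elements; in this step a carbon-carbon bond forms, a carbon-hydrogen bond forms, a carbon-hydrogen bond breaks and a carbon-carbon double bond becomes a single bond; the members are steps that start from two molecules, taken from a public data set and computed anew. Membership goes by the changing bonds and by which of them share an atom, not by what else the molecules bear; the largest member has 10 non-hydrogen atoms. One molecule, `O=[C:1]=[CH2:4]`, is ketene. Its central carbon C1 bears the oxygen by a double bond and the methylene carbon C4 by a second double bond, and C1 carries no hydrogen, while C4 carries two. The other molecule, `C=[CH:2]N=C=N`, is a vinyl carbodiimide. C2 is the inner vinyl carbon: it has a double bond to the terminal methylene carbon, a single bond to the nitrogen of the carbodiimide chain, and the hydrogen H2. That chain runs from nitrogen through carbon to nitrogen by two double bonds and ends at a nitrogen that bears one hydrogen. Two carbons exchange H2 in this step: C2-H2 breaks and C4-H2 forms. The two molecules are joined as C1-C2 forms, and C4-C1 drops to a single bond. At the saddle point the reacting atoms C1, C2, H2 and C4 make a ring of four atoms. In the product, `C=[C:2](N=C=N)[C:1]([CH3:4])=O`, C1 is a ketone carbon bearing the oxygen, C2 and C4; C4 is a methyl carbon with the former H2 as its third hydrogen; and C2 bears C1 in the place of H2. One level throughout, B3LYP-D3(BJ)/def2-SVP, geometries and harmonic frequencies included; 298.15 K, ideal gases at 1 atm each; in this class two molecules meet at the saddle point; each barrier is taken from the separated molecules. A Gibbs free energy of activation adds to the electronic barrier the changes in zero-point energy, thermal enthalpy and, times minus the temperature, entropy. In free energy the barrier of this step reads 61.2 kcal/mol, in electronic energy 50.8 kcal/mol: they differ by the correction, +10.4 kcal/mol. The entropy term alone comes to +12.4 kcal/mol: at the saddle point two molecules move as one unit, and free motion has turned into vibration. Counted over 72 of the class's steps, the correction has a median of +12.5 kcal/mol; the middle four fifths reach from +10.0 kcal/mol to +14.5 kcal/mol; the step told here lies inside that range. On a further step of the class add 12.5 kcal/mol to the electronic barrier and keep a margin of 2.5 kcal/mol: that held in at least four of five counted steps. This step's own sum, 63.3 kcal/mol, misses the computed 61.2 kcal/mol by 2.1 kcal/mol: inside the margin.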